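`N[CH:2]=O.N/[CH:7]=[CH:3]\O`

How far does the barrier of this step depend on the kind of calculation, and what should I allow for on a next step of the same kind?

Start with what the drawing shows at the reacting atoms: C2 carries a doubly bonded oxygen, an amino group and H2, C7 carries an amino group, and its double-bond partner C3 carries a hydroxyl group: `N[CH:2]=O.N/[CH:7]=[CH:3]\O>>N[C:2](=O)[C@@H:3](O)[CH2:7]N`.

In this step a carbon-carbon bond forms, a carbon-hydrogen bond forms, a carbon-hydrogen bond breaks and a carbon-carbon double bond becomes a single bond; the steps of its class, steps that start from two molecules, taken from a public data set and computed anew, all share this pattern of bonds between the same elements.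

Membership goes by the changing bonds and by which of them share an atom, not by what else the molecules bear; the largest member has 10 non-hydrogen atoms.

The molecule that holds C2 is formamide, with C2 as its carbonyl carbon and H2 as the hydrogen on that carbon. The other molecule is an enol with an amino group on its other alkene carbon, and C3 and C7 each hold one hydrogen of their own. In this step the C2-H2 bond breaks, and H2 passes to C7, where the H2-C7 bond forms. C2 bonds to C3 through the new C2-C3 bond, and C3-C7 drops to a single bond. At the saddle point the reacting atoms C2, H2, C7 and C3 form a ring of four atoms. What is new in the product is a chain of three carbons, with C2 now an amide carbon bonded to C3, C3 a carbon bearing the hydroxyl group and one hydrogen, and C7 a methylene carbon bearing the amino group and H2.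

The geometries come from B3LYP-D3(BJ)/def2-SVP; the barriers, electronic energies in the gas phase, count from the separated molecules.

The barrier of this step: 51.3 kcal/mol at M06-2X/def2-TZVP; 50.0 kcal/mol at ωB97M-V/def2-TZVP; the move, -1.3 kcal/mol.

Of its class 86 steps are computed alike: for them that move has a median of -0.3 kcal/mol, and eight of ten lie between -1.8 kcal/mol and +0.8 kcal/mol: this step lies inside that span.

The class's median move is small, -0.3 kcal/mol, so it is the allowance that counts; for a next step of this class computed alike, add the class's median to its barrier at M06-2X/def2-TZVP and allow 1.5 kcal/mol either way for the barrier at ωB97M-V/def2-TZVP: of the steps counted, eight of ten or more bear that out.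

Two distances for this step: 1.3 kcal/mol between its barriers at M06-2X/def2-TZVP and at ωB97M-V/def2-TZVP as they stand, 1.0 kcal/mol once the median is added (51.0 kcal/mol): the latter is within the allowance.

This step is itself among the 86 steps counted.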